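On the board we have an allyl aryl ether: a benzene ring with a methyl group and, meta to it, an allyloxy group. On the right stands a cyclohexadienone that carries the allyl group on the ring carbon next to the carbonyl group.

`C[c:1]1[cH:3][cH:12][cH:8][c:5]([O:4][CH2:11][CH:2]=[CH2:10])[cH:6]1>>C[C:1]1=[CH:6][C:5](=[O:4])[C@H:8]([CH2:10][CH:2]=[CH2:11])[CH:12]=[CH:3]1`

As drawn, C8-C10 forms and O4-C11 breaks, and the transition state has the chair shape.

The IAO charges on the labelled atoms, at B3LYP-D3(BJ)/def2-SVP, in e, each at the reactant end of the path, at the transition state and at the product end: C8 -0.18, -0.16, -0.15; C5 0.20, 0.27, 0.35; O4 -0.33, -0.45, -0.42; C11 -0.04, -0.15, -0.29; C2 -0.13, -0.16, -0.11; C10 -0.29, -0.20, -0.22; C12 -0.13, -0.13, -0.10; C3 -0.17, -0.16, -0.16; C1 0.03, 0.03, 0.06; C6 -0.22, -0.20, -0.21.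

O4 is the ether oxygen, bonded to the ring on one side and to the allyl group on the other, and C11 is the methylene carbon attached to it, which ends up as the terminal alkene carbon of the product. For these two neighbours the calculation finds that on the way to the transition state O4 and C11 have become more negative by 0.12 e and 0.11 e: the two largest such shifts among the labelled atoms.

About half of the shift in charge on the labelled atoms is done by the transition state.

Bond by bond, the Wiberg order (IAO basis, at B3LYP-D3(BJ)/def2-SVP) at the reactant end of the path, the transition state, the product end: C8-C10 0.00, 0.37, 0.94; O4-C11 0.95, 0.30, 0.01; C5-O4 1.06, 1.44, 1.78; C11-C2 1.02, 1.51, 1.96; C8-C5 1.34, 1.18, 0.95; C2-C10 1.97, 1.43, 1.03; C8-C12 1.47, 1.26, 1.03; C5-C6 1.39, 1.19, 1.09; C12-C3 1.41, 1.60, 1.82; C3-C1 1.43, 1.24, 1.10; C1-C6 1.39, 1.57, 1.69.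

C8 is the ring carbon next to the one that bears the oxygen, on the side away from the methyl group, and C10 is the terminal alkene carbon of the allyl group in the ether. We read the two bonds of the drawing side by side: of the bonds that form or break, O4-C11, which breaks, has come furthest at the transition state, 68% of its change in bond order, and C8-C10, which forms, least, 39%.

Reactant end of the path, transition state, product end: in that order, the sum of the Wiberg orders of the changing bonds that end at one atom: O4 (O4-C11 and C5-O4): 2.01, 1.74, 1.79, the transition state's neither the lowest nor the highest of the three by as much as 0.10; C11 (O4-C11 and C11-C2): 1.97, 1.81, 1.97, the transition state's the lowest of the three.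

For the passage of the allyl group from O4 to C8 we get a barrier in electronic energy above the reactant at its lowest located minimum at ωB97M-V/def2-TZVP//B3LYP-D3(BJ)/def2-SVP in the gas phase that comes to 39.9 kcal/mol.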